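`CC(C)(C)O[C:3]1=[C:9](C#N)[C:2](=[O:1])[C:10](=[O:4])[O:5]1>>CC(C)(C)O[C:3]([C:9](C#N)=[C:2]=[O:1])=[O:5].[C-:10]#[O+:4]`

`CCC[C:3]1=[C:9](C#N)[C:2](=[O:1])[C:10](=[O:4])[O:5]1>>CCC[C:3]([C:9](C#N)=[C:2]=[O:1])=[O:5].[C-:10]#[O+:4]`

One class holds both reactions shown: taken from left to right as drawn, either one is a loss of carbon monoxide from a furan-2,3-dione to an alpha-oxoketene.

The single change between the two structures is the group on C3: a tert-butoxy group, bound through its oxygen, in the tert-butoxy member, and a propyl group, bound through its end carbon, in the propyl member. The left-hand side of each reaction holds one molecule, and that molecule has a five-membered ring. O5, C3, C9, C2 and C10 make up this ring, with O1 on C2, O4 on C10 and a cyano group on C9. The right-hand side holds two molecules: carbon monoxide, made of C10 and O4, and the open-chain alpha-oxoketene, in which C9 bears C3 and the cyano group and ends in C2 and O1. In both members, O5-C10 and C10-C2 are gone on the right-hand side, and the ring is open. No pair of atoms is bonded on the right-hand side that is unbonded on the left-hand side. O5-C3 rises to a double bond, as does C2-C9; C9-C3 drops to a single bond; C10-O4 rises to a triple bond, with a formal negative charge on C10 and a formal positive charge on O4. On each side the changed group sits directly on C3, an atom whose bonds change, and on the left-hand side C3 is bonded to O5, one end of the broken O5-C10.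

What is compared throughout is the electronic reaction energy in the gas phase; which member has the lower, that is the more negative, reaction energy is said only for differences above 1.0 kcal/mol; one definition serves both members: right-hand side less left-hand side, taken between the separate, relaxed molecules of the two sides; the four numbers rest on the structures optimised at B3LYP-D3(BJ)/def2-SVP. At B3LYP-D3(BJ)/def2-SVP the tert-butoxy member shows a reaction energy of 14.4 kcal/mol, the propyl member one of 23.2 kcal/mol: a difference of 8.8 kcal/mol, and the tert-butoxy member lies lower. Taken at ωB97M-V/def2-TZVP, the reaction energy is 6.7 kcal/mol in the tert-butoxy member's case and 15.4 kcal/mol in the propyl member's; the difference comes to 8.7 kcal/mol, and the lower value belongs to the tert-butoxy member. The propyl member's reaction energy less the tert-butoxy member's equals the energy of an exchange on paper, in which the propyl member's reaction runs forwards and the tert-butoxy member's backwards. Putting ωB97M-V/def2-TZVP in place of B3LYP-D3(BJ)/def2-SVP shifts the tert-butoxy member's reaction energy by -7.7 kcal/mol and the propyl member's by -7.8 kcal/mol; that takes the difference from +8.8 kcal/mol to +8.7 kcal/mol: a change of 0.1 kcal/mol. For this class the count runs over 391 pairs, which draw on 284 reactions: the median sizes are 8.0 kcal/mol for the shift of a reaction energy and 0.5 kcal/mol for the change of a difference; in eight pairs out of ten the change stays at 1.8 kcal/mol or less; 231 pairs can be ranked at B3LYP-D3(BJ)/def2-SVP, and at ωB97M-V/def2-TZVP the ranking is unchanged in 204, reversed in none and lost, as too close, in 27; this pair is one of the pairs counted for the class. In the case of one more pair from this class, carry the difference at B3LYP-D3(BJ)/def2-SVP over unchanged; eight times out of ten the difference at ωB97M-V/def2-TZVP lies within 1.8 kcal/mol of that; in 204 of the 231 ranked pairs the lower member stays the same; single reaction energies are shifted at least twice as much, 8.0 kcal/mol against 0.5 kcal/mol in the median; whether either level is right in itself, these counts do not say. This pair: a change of 0.1 kcal/mol in the difference, within the 1.8 kcal/mol that covers eight pairs in ten; the tert-butoxy member stays the lower member, at B3LYP-D3(BJ)/def2-SVP and at ωB97M-V/def2-TZVP.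

How often such an estimate holds was counted on some computed cases of the class; for further cases it may hold less often.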